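Which groups sit on the reacting atoms in `CC[C:4]#[N+:7][N-:6]C.C[C:2]#[C:1]Br>>CC[c:4]1[n:7][n:6](C)[c:2](C)[c:1]1Br`? In the first molecule, `CC[C:4]#[N+:7][N-:6]C`, C4 carries an ethyl group and N6 carries a methyl group. N7 stands between them and carries no group: its two neighbours are C4 and N6. As drawn, N7 bears a formal positive charge and N6 a formal negative charge. In the second molecule, `C[C:2]#[C:1]Br`, C1 carries a bromine atom and C2 carries a methyl group. No hydrogen stands on C4, C1 or C2.

The step drawn here, read from left to right, is a 1,3-dipolar cycloaddition of a nitrile imine to an alkyne.

Which atoms meet? The labels in the product, `CC[c:4]1[n:7][n:6](C)[c:2](C)[c:1]1Br`, answer this. C4 is joined to C1, and N6 is joined to C2. Two bonds form, C4-C1 and N6-C2, and no bond is drawn as breaking. The nitrogen-nitrogen bond stays in place. Read around the product, the chain runs C4, N7, N6, C2, C1 and back to C4, so a ring closes. The product has a five-membered ring, and it carries no formal charges as drawn.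

What is each reacting atom bonded to at the end? C4 holds the methylene end of the ethyl group, N7 and now C1. C1 holds the bromine atom, C2 and now C4. C2 holds its methyl group, C1 and now N6. N6 holds its methyl group, N7 and now C2. N7 keeps its two neighbours and still carries no group.

What becomes of the two triple bonds? C4-N7 is drawn triple in the first molecule and stands as a ring bond in the product. C1-C2 is drawn triple in the second molecule and also stands as a ring bond in the product.

Where do the groups stand on the ring? The bromine atom sits on C1, between the carbon with the ethyl group and the carbon with the methyl group. The methyl groups on C2 and N6 stand on neighbouring ring atoms.

Counted from the complex of the two partners, the energies are electronic, at B3LYP-D3(BJ)/def2-SVP in the gas phase; how far a bond has come is measured by the share made of its change in Wiberg bond order from end to end of the path. This step's barrier is 11.4 kcal/mol and its reaction energy -108.3 kcal/mol. The saddle point has C4-C1 at 2.38 Å (bond order 0.19) and N6-C2 at 2.52 Å (bond order 0.16).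

14%: so far, on the mean, the two forming bonds have come at the saddle point; over 149 steps of the class, computed alike, the median is 15%, and the middle eight tenths run from 13% to 17%: this step lies at the lower edge of that span, within a point of its end. Of these steps the half with a reaction energy of -107.9 kcal/mol or under has its saddle points at a median of 14%, the other half at 16%: 2 points apart, the more downhill half the less far along, but step by step the tie is weak (a correlation of +0.44 between reaction energy and progress; under +0.50): in this class the two halves do not part clearly; this step is of the more downhill half. Taken class by class, 87 classes computed alike: the classes' saddle points lie at a median of 27% in the third with the most downhill median reaction energies (-107.9 kcal/mol to -31.5 kcal/mol), 39% in the middle third, 51% in the third at the uphill end (-9.5 kcal/mol to +39.7 kcal/mol); this step's class, at -107.9 kcal/mol, belongs to the first third; for related steps textbooks know this direction, the more downhill the earlier the saddle point, as the Hammond postulate. In this step's class the bonds have come within 2 points of the class's median in eight of ten or more of the steps: so much to allow for on a next step of the class.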